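Look at `CC(=O)[CH:5]=[N+:3]=[CH-:9].C[CH3:4]>>CC(=O)/[CH:5]=[N:3]\[CH2:9][CH2:4]C` and start with the groups on and next to the reacting atoms. An acetyl group sits on C5, and C5 also carries one hydrogen and a double bond to N3. N3 stands between C5 and C9, double-bonded to each, with a formal plus charge and no further group on it. C9 closes the chain, with one hydrogen and a formal minus charge. The other molecule is ethane: C4 carries three hydrogens, H4 among them, and a methyl group. A class means here the same pattern of bonds that form, break or change their order, between the same elements; its members are steps of two public data sets, computed anew.

Where do the two molecules react? At C9 and C4, with the acetyl group on C5 drawn the same on both sides. How many bonds form? Two, C9-H4 and C9-C4, and both end at C9. Which bond breaks? One, C4-H4, the bond that joins those two partners of C9 in ethane. And what happens to the bond from C9 to N3? C9-N3 drops to a single bond. At the saddle point, C9, C4 and H4 are the three of the five named atoms that form a ring, and a bond that changes lies outside it. What is new in the product? It is neutral at N3 and C9, and N3 now carries a propyl group, whose C9 bears two hydrogens, the former H4 among them, and whose C4 is a methylene carbon joined to the methyl group from ethane.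

On geometries from B3LYP-D3(BJ)/def2-SVP throughout: electronic energies in the gas phase, with barriers from the separated molecules. The barrier of this step: 31.9 kcal/mol at B3LYP/def2-SVP; 27.2 kcal/mol at B3LYP-D3(BJ)/def2-SVP; the move, -4.7 kcal/mol. Of its class 48 steps are computed alike: for them that move has a median of -4.5 kcal/mol, and eight of ten lie between -6.2 kcal/mol and -3.6 kcal/mol: this step lies inside that span. The barrier at B3LYP/def2-SVP with the class's median added came within 1.7 kcal/mol of the barrier at B3LYP-D3(BJ)/def2-SVP in eight of ten or more of these steps: allow for as much on a next step of the class. On this step itself 31.9 kcal/mol with the median added gives 27.4 kcal/mol, 0.2 kcal/mol from the 27.2 kcal/mol at B3LYP-D3(BJ)/def2-SVP: within that allowance; with nothing added the two barriers lie 4.7 kcal/mol apart; this step is one of the 48 steps counted.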